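The forecaster could see the two drawn structures, the list of bonds that change, and the method to be used. It could see no energy, no distance and no bond order from the calculation.

The reactant is `C[C:7]1=[O+:4][CH-:6][C@@H]1[CH3:5]`, a ring of four atoms with a formal positive charge on O4 and a formal negative charge on C6. C7 is drawn with a double bond to O4 and carries a methyl group. The ring carbon between C7 and C6 carries the other methyl group, whose carbon is C5 and one of whose hydrogens is H5. The product is `C[C@:7]12[C@H]([CH2:6][O:4]1)[CH2:5]2`, drawn without formal charges. Between the two drawings C5-H5 breaks, C6-H5 forms and C7-C5 forms, so a three-membered ring is fused onto the four-membered one. The reacting atoms make a ring of five at the saddle point.

The forecaster reasoned that C6 would act as an internal base and that C7 would take up C5 as the electrophilic carbon. It expected the charge-separated reactant to be high in energy and the uncharged product to be a good deal more stable. The forecaster argued that such a driving force should keep the barrier down. Against that, the forecaster judged that H5 would have to sit in a tight, bent array between C5 and C6, and that a methyl hydrogen should be a reluctant one to give up. It thought that the methyl group on C7 would make attack there a little harder, and that the new small ring would cost something too. Weighing these, the forecaster guessed a barrier that would be neither trivial nor forbidding. For the geometry, the forecaster pictured H5 roughly in the middle between its two carbons, with the receiving bond expected to be somewhat long. It expected the new carbon-carbon bond to be only partly made and much longer than a normal single bond. The forecaster concluded that the transition state would be central.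

Now the saddle point as the calculation has it. The geometry there shows C5-H5 at 1.40 Å and C6-H5 at 1.43 Å and C7-C5 at 2.17 Å at the transition state. For reference, the calculation gives C5-H5 at 1.09 Å in the reactant as the data set optimised it. On the other side it gives C6-H5 at 1.09 Å in the product as the data set optimised it and C7-C5 at 1.49 Å. On the two bonds to H5: C5-H5 at the transition state, 1.40 Å, and C6-H5, 1.43 Å, are about the same. The vibrational analysis gives a single imaginary frequency of 1663i cm-1.

Distances are one gauge, and bond orders are another; here bond orders are Wiberg bond orders in the IAO basis and charges are IAO charges, at B3LYP-D3(BJ)/def2-SVP on the data set's geometries. The calculation gives a bond order of 0.49 for C5-H5 at the transition state and a bond order of 0.45 for C6-H5. On the hydrogen transfer: at the transition state, C5-H5 and C6-H5 are about equally far along. For the ring closure the calculation gives a bond order of 0.28 for C7-C5 at the transition state, and at the transition state, C6-H5 is further along than C7-C5. The bond from C7 to the ring oxygen shows a bond order of 1.29 for C7-O4 at the transition state. As an overall figure, on average the three forming and breaking bonds stand at 41% of their change in bond order. The charges at the two carbons around H5 come next. The calculation has C6 with a charge of -0.22 e in the reactant as the data set optimised it and C5 with a charge of -0.38 e. At the saddle point it has C6 with a charge of -0.13 e at the transition state and C5 with a charge of -0.46 e.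

What remains is the height of the hill. A word on conventions: unless something else is named, an energy here is an electronic energy at ωB97X-D3/def2-TZVP in the gas phase, and a barrier is counted from the reactant as the data set optimised it. The data set of Grambow, Pattanaik and Green gives the geometries and the energies at ωB97X-D3/def2-TZVP; ours, on these geometries, are the bond orders, the charges and any energy named at B3LYP-D3(BJ)/def2-SVP; for the saddle point the set checked that the motion of the imaginary mode fits the bonds that change, and it reports no path followed down from it. The data set lists this step in the opposite direction: the side told here as the reactant is the one that it lists as the product, and the barrier told here is counted from the data set's own energies of the saddle point and of that side. For the step as told here the calculation gives a barrier of 42.3 kcal/mol in electronic energy at ωB97X-D3/def2-TZVP in the gas phase (above the reactant as the data set optimised it). The balance between the two sides comes out as a -45.2 kcal/mol reaction energy in electronic energy at ωB97X-D3/def2-TZVP in the gas phase (between the two sides as the data set optimised them). The way back has an 87.5 kcal/mol reverse barrier in electronic energy at ωB97X-D3/def2-TZVP in the gas phase (above the product as the data set optimised it).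

Item by item, then. On the receiving bond to hydrogen: the blind forecast of 1.45 Å for C6-H5 at the transition state was 0.02 Å too long, which counts as a hit. On the ring-closing bond: the forecast of 2.15 Å for C7-C5 was 0.02 Å too short, which counts as a hit. On the look of the saddle point: the blind forecast that the transition state would be central holds: this is a central transition state. On the barrier: the blind forecast of 21.0 kcal/mol for the barrier in electronic energy at ωB97X-D3/def2-TZVP in the gas phase (above the reactant as the data set optimised it) was 21.3 kcal/mol too low.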